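Which bonds have to be made and broken in `CC[n:5]1[n:2][c:4](-c2cccc(Cl)c2)[o:1][c:8]1=O>>CC[N-:5][N+:2]#[C:4]c1cccc(Cl)c1.O=[C:8]=[O:1]`?

As drawn, from left to right, this step is a loss of carbon dioxide from a 1,3,4-oxadiazol-2(3H)-one to a nitrile imine.

Two bonds break, C4-O1 and N5-C8, and every other change lies in bonds between atoms already joined.

What does the reactant look like around those two bonds? It holds a ring of five atoms, running N5, N2, C4, O1, C8, with C8 bonded to N5. As drawn, the double bond inside the ring joins C4 and N2. C8 also carries a carbonyl oxygen outside the ring.

What stands on the ring? N5 bears an ethyl group, attached through its methylene carbon. C4 bears a phenyl ring with a chlorine at the position meta to C4.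

Which pieces result from the two breaks? One piece is carbon dioxide, made up of C8, O1 and the carbonyl oxygen. The other is an open chain that reads, from end to end, ethyl group, N5, N2, C4, chlorophenyl ring.

What does the drawing show in each piece? In carbon dioxide, C8-O1 rises to a double bond. In the open chain, C4-N2, drawn double in the reactant, is drawn triple. N2 carries a positive formal charge and its neighbour N5 a negative one, and the chain as a whole is neutral.

Every structure stays as optimised in the gas phase; a solvent model changes the energy alone; barriers are heights above the reactant at its lowest located minimum; all barriers rest on electronic energies from B3LYP-D3(BJ)/def2-SVP.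

For this step the calculation gives a barrier of 55.1 kcal/mol in the gas phase and of 51.4 kcal/mol in a conductor-like polarizable continuum model of acetonitrile, a shift of -3.7 kcal/mol with the change of medium.

Taking the 111 counted steps of the class together, the barrier shifts by a median of -4.0 kcal/mol, in eight of ten steps by -5.4 kcal/mol to -2.7 kcal/mol; this step, itself counted, lies within that span.

As for a further step of this class, take 4.0 kcal/mol off the value in the gas phase, and the result estimates that step's barrier in the conductor-like model of acetonitrile; the margin that goes with the estimate is 1.4 kcal/mol, the farthest that the span runs from its median; such a margin leaves the continuum model's own error aside.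

With this step's own numbers the rule reads 55.1 kcal/mol less 4.0 kcal/mol, or 51.1 kcal/mol, while the conductor-like model of acetonitrile gives 51.4 kcal/mol, and that leaves 0.3 kcal/mol, inside the margin; without the 4.0 kcal/mol of the rule the gap is 3.7 kcal/mol.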